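`COC(=O)C[N:6]=[N+:2]=[N-:5].O=[N+]([O-])c1ccc([N:1]=[C:7]=O)cc1`

We start with a ring of five atoms: N6, N2 and N5 from the azide, N1 and C7 from the isocyanate. The reaction as drawn is `COC(=O)C[N:6]=[N+:2]=[N-:5].O=[N+]([O-])c1ccc([N:1]=[C:7]=O)cc1>>COC(=O)C[n:6]1[n:2][n:5][n:1](-c2ccc([N+](=O)[O-])cc2)[c:7]1=O`. As drawn, from left to right, this step is a 1,3-dipolar cycloaddition of an organic azide to an isocyanate.

Let us read the left side atom by atom. In the azide, N6 carries a methylene group, and that methylene group is joined to a methyl ester. N6 is bonded to the central nitrogen N2, and N2 to the terminal nitrogen N5, so the three nitrogens form an open chain. The formal charges sit on N2, plus, and on N5, minus. In the isocyanate, N1 is bonded to a benzene ring with a nitro group at the para position. N1 is double-bonded to C7, and C7 is double-bonded to an oxygen.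

On the right, the five atoms are closed into a ring. Two bonds form, N6-C7 and N5-N1. C7 keeps its oxygen as a carbonyl group and sits between N6 and N1. C7-N1 drops to a single bond, and so does N6-N2. N1 keeps its benzene ring, and N6 keeps its methylene group with the ester.

We take what is open as we walk the path, from the reactant end to the product end. Throughout, by bond order is meant the Wiberg bond order in the IAO basis, by charge the IAO charge. As for energies, unless something else is named, barriers are counted from the complex of the two partners and given in electronic energy, in the gas phase, at B3LYP-D3(BJ)/def2-SVP.

We begin with the pair N6 and C7 and the pair N5 and N1. In the calculation, the point at 24% of the stretch of the path in which the bonds change has an electronic energy at B3LYP-D3(BJ)/def2-SVP in the gas phase of 17.2 kcal/mol above the complex of the two partners, with 1.99 Å for N6-C7 (bond order 0.27), 2.78 Å for N5-N1 (0.02).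

Where does the transition state lie? The transition state comes at 48% of the stretch of the path in which the bonds change. And how far have the two forming bonds come at that point? Early or late is judged here by the bond orders: on average the two forming bonds have come 35% of their way at the transition state (early under 40%, late over 60%), which makes it early; the place on the way, in per cent of the stretch, is a second measure. The height of that pass, in the calculation, is a barrier that comes to 22.5 kcal/mol in electronic energy above the complex of the two partners at B3LYP-D3(BJ)/def2-SVP in the gas phase. Beside it we set a barrier that comes to 22.9 kcal/mol in electronic energy above the complex of the two partners at ωB97M-V/def2-TZVP//B3LYP-D3(BJ)/def2-SVP in the gas phase.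

Do N6-C7 and N5-N1 change together or one after the other? Along the path N6-C7 changes before N5-N1. The path has a single stage.

We return to N6-C7 and N5-N1. On the far slope of the pass, the point at 98% of the stretch of the path in which the bonds change has an electronic energy at B3LYP-D3(BJ)/def2-SVP in the gas phase of 10.9 kcal/mol below the complex of the two partners, with 1.40 Å for N6-C7 (bond order 1.05), 1.50 Å for N5-N1 (1.02). From the point at 98% of that stretch the energy has 11.3 kcal/mol yet to fall to the minimum at the product end of the path. For the whole step the computed result is a -22.2 kcal/mol reaction energy in electronic energy between the minima at the two ends of the path at B3LYP-D3(BJ)/def2-SVP in the gas phase.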